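`C/[CH:5]=[C:1](/O)[N:4](O)[C:9](N)=O`

Note to self on the carbamoyl shift. Bonds to track by label: C9-C5 forms and N4-C9 breaks. That moves the carboxamide carbon C9 off the nitrogen N4 and onto the alkene carbon C5. Around that, as drawn, N4-C1 rises to a double bond and C1-C5 drops to a single bond. The whole step is `C/[CH:5]=[C:1](/O)[N:4](O)[C:9](N)=O>>C[C@H:5]([C:9](N)=O)/[C:1](O)=[N:4]/O`.

Reading the reactant `C/[CH:5]=[C:1](/O)[N:4](O)[C:9](N)=O`: C5 carries the methyl group and one hydrogen, C1 carries a hydroxyl group and N4, and N4 carries its own hydroxyl group plus C9. In the product `C[C@H:5]([C:9](N)=O)/[C:1](O)=[N:4]/O` C5 has become a stereocentre holding the methyl group, C9 and C1. C9 keeps its amino group and its oxygen throughout.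

At the saddle point the reacting atoms C1, N4, C9 and C5 form a ring of four atoms.

Bookkeeping on method: the saddle point and the minima on both sides were optimised at B3LYP-D3(BJ)/def2-SVP, and every other level is a single point on those structures. Convention for these notes: unless something else is named, an energy here is an electronic energy at B3LYP-D3(BJ)/def2-SVP in the gas phase, and a barrier is counted from the minimum at the reactant end of the path.

Questions I want answered. How high is the barrier at the geometry's own level? What does the dispersion term do to it? What do the other levels give on the same structures?

For the climb, the computed result is a barrier of 53.5 kcal/mol in electronic energy above the minimum at the reactant end of the path at B3LYP-D3(BJ)/def2-SVP in the gas phase. The energy balance of the step is a -12.0 kcal/mol reaction energy in electronic energy between the minima at the two ends of the path at B3LYP-D3(BJ)/def2-SVP in the gas phase.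

Next, the same method with the dispersion term left off, which yields a barrier of 53.3 kcal/mol in electronic energy above the minimum at the reactant end of the path at B3LYP/def2-SVP//B3LYP-D3(BJ)/def2-SVP in the gas phase. Stated as a shift, at B3LYP-D3(BJ)/def2-SVP, in electronic energy, the D3(BJ) dispersion term moves the barrier, counted from the minimum at the reactant end of the path, by 0.1 kcal/mol, which counts as about the same. For the balance the calculation has a -12.4 kcal/mol reaction energy in electronic energy between the minima at the two ends of the path at B3LYP/def2-SVP//B3LYP-D3(BJ)/def2-SVP in the gas phase.

Now the two remaining levels. From the single points comes a barrier of 55.1 kcal/mol in electronic energy above the minimum at the reactant end of the path at M06-2X/def2-TZVP//B3LYP-D3(BJ)/def2-SVP in the gas phase. Against the geometry's own level, in electronic energy in the gas phase, the change from B3LYP-D3(BJ)/def2-SVP to M06-2X/def2-TZVP//B3LYP-D3(BJ)/def2-SVP raises the barrier, counted from the minimum at the reactant end of the path, by 1.6 kcal/mol. Its balance is a -12.3 kcal/mol reaction energy in electronic energy between the minima at the two ends of the path at M06-2X/def2-TZVP//B3LYP-D3(BJ)/def2-SVP in the gas phase.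

The remaining level returns a barrier of 53.5 kcal/mol in electronic energy above the minimum at the reactant end of the path at ωB97M-V/def2-TZVP//B3LYP-D3(BJ)/def2-SVP in the gas phase. Its balance is a -13.7 kcal/mol reaction energy in electronic energy between the minima at the two ends of the path at ωB97M-V/def2-TZVP//B3LYP-D3(BJ)/def2-SVP in the gas phase. For the shift, in electronic energy in the gas phase, the change from B3LYP-D3(BJ)/def2-SVP to ωB97M-V/def2-TZVP//B3LYP-D3(BJ)/def2-SVP moves the barrier, counted from the minimum at the reactant end of the path, by 0.0 kcal/mol, which counts as about the same.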